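`C[CH:6]([O:4]O)[CH2:7][O:2]N`

Read from the left-hand structure, a three-carbon chain carries a hydroperoxy group on its secondary carbon C6 and an aminooxy group on the neighbouring primary carbon C7, in the reaction `C[CH:6]([O:4]O)[CH2:7][O:2]N>>C[CH:6]([O:2]N)[CH2:7][O:4]O`. Sorted by what happens to the bonds, this step stands with steps that start from one molecule, from two public data sets, recomputed alike, in which likewise two carbon-oxygen bonds form and two carbon-oxygen bonds break. In the steps of one class the same bonds change and the same ones share an atom; the members have at most 9 non-hydrogen atoms. The reactant is an open-chain molecule with oxygen substituents on two adjacent carbons. C6 is a methine carbon: it bears a methyl group, one hydrogen and O4, and it is bonded directly to C7. C7 is a methylene carbon, with two hydrogens and O2. O4 is the inner oxygen of the hydroperoxy group, and its other neighbour is a hydroxyl oxygen. O2 is the inner oxygen of the aminooxy group, and its other neighbour is an amino nitrogen. Neither structure as drawn holds a ring or a formal charge. C6-O4 breaks and C7-O2 breaks. At the saddle point the reacting atoms form a ring of four atoms. The product is an isomer of the reactant with C6-O2 and C7-O4 as its new bonds: C6 now bears the aminooxy group, and C7 bears the hydroperoxy group. Gas phase, electronic energies, barriers from the minimum at the reactant end of the path; the geometries come from B3LYP-D3(BJ)/def2-SVP. From B3LYP/def2-SVP to B3LYP-D3(BJ)/def2-SVP this step's barrier goes from 78.9 kcal/mol to 78.5 kcal/mol: by -0.4 kcal/mol. Among the 127 steps of its class computed alike the median move is -0.3 kcal/mol; between -0.6 kcal/mol and 0.0 kcal/mol lie eight of ten: this step lies inside that span. A small median move, -0.3 kcal/mol: the allowance is what to mind; for a next step of this class computed alike, add the class's median to its barrier at B3LYP/def2-SVP and allow 0.3 kcal/mol either way for the barrier at B3LYP-D3(BJ)/def2-SVP: of the steps counted, eight of ten or more bear that out. Left as it stands, this step's 78.9 kcal/mol at B3LYP/def2-SVP lies 0.4 kcal/mol from its barrier at B3LYP-D3(BJ)/def2-SVP; adding the median gives 78.6 kcal/mol and leaves 0.1 kcal/mol: within the allowance. This step is one of the 127 steps counted.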